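Exam question: what barrier does this step have at each of four levels of theory, and what does going from the level of the geometry to each of the others do to that barrier?

In the reaction `O=[C:3]=[CH:2]/[CH:1]=[CH:9]\[CH:8]=[CH:5]\c1ccccn1>>O=[C:3]1[CH:2]=[CH:1][CH:9]=[CH:8][C@@H:5]1c1ccccn1`, C3 carries a doubly bonded oxygen and is also doubly bonded to C2. C5, at the other end of the chain, carries one hydrogen and a pyridine ring, attached through the ring carbon next to the nitrogen. The chain runs from C3 through C2, C1, C9 and C8 to C5. These two ends are the atoms that join, so a ring of six carbons closes. C3-C5 forms. C2-C1 rises to a double bond, and C9-C8 rises to a double bond. C3-C2 drops to a single bond, C1-C9 drops to a single bond, and C8-C5 drops to a single bond. As drawn, from left to right, this step is a six-electron ring closure of a dienylketene to a cyclohexa-2,4-dienone.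

The saddle point and the minima on both sides were optimised at B3LYP-D3(BJ)/def2-SVP. The three other levels, M06-2X/def2-TZVP, ωB97M-V/def2-TZVP and ωB97X-D/def2-TZVP, are single points on those geometries. What does each of them do to the barrier, and how high is that barrier at each level? Barriers are counted from the reactant at its lowest located minimum; unless something else is named they are given in electronic energy, in the gas phase, at B3LYP-D3(BJ)/def2-SVP.

Take the shifts in turn, beginning with the Minnesota level. Set against B3LYP-D3(BJ)/def2-SVP, M06-2X/def2-TZVP//B3LYP-D3(BJ)/def2-SVP raises the barrier, counted from the reactant at its lowest located minimum, by 3.5 kcal/mol, both in electronic energy in the gas phase. Turning to the second of the three, set against B3LYP-D3(BJ)/def2-SVP, ωB97M-V/def2-TZVP//B3LYP-D3(BJ)/def2-SVP raises the barrier, counted from the reactant at its lowest located minimum, by 2.3 kcal/mol, both in electronic energy in the gas phase. For the third, set against B3LYP-D3(BJ)/def2-SVP, ωB97X-D/def2-TZVP//B3LYP-D3(BJ)/def2-SVP raises the barrier, counted from the reactant at its lowest located minimum, by 3.5 kcal/mol, both in electronic energy in the gas phase.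

As for the barriers themselves, keeping the structures of the saddle point and of the minima on both sides as B3LYP-D3(BJ)/def2-SVP gave them, the barrier in electronic energy above the reactant at its lowest located minimum in the gas phase is 10.9 kcal/mol at B3LYP-D3(BJ)/def2-SVP, 14.3 kcal/mol at M06-2X/def2-TZVP, 13.2 kcal/mol at ωB97M-V/def2-TZVP and 14.4 kcal/mol at ωB97X-D/def2-TZVP.

What separates the two ends of the step in energy at these same levels? The level of the geometry assigns the ring closure a reaction energy in electronic energy between the separate, relaxed molecules of the two sides at B3LYP-D3(BJ)/def2-SVP in the gas phase that comes to -16.8 kcal/mol. In the same order of levels, the calculation then has a reaction energy in electronic energy between the separate, relaxed molecules of the two sides at M06-2X/def2-TZVP//B3LYP-D3(BJ)/def2-SVP in the gas phase that comes to -16.4 kcal/mol. The third entry is a reaction energy in electronic energy between the separate, relaxed molecules of the two sides at ωB97M-V/def2-TZVP//B3LYP-D3(BJ)/def2-SVP in the gas phase that comes to -19.9 kcal/mol. The last of the four is a reaction energy in electronic energy between the separate, relaxed molecules of the two sides at ωB97X-D/def2-TZVP//B3LYP-D3(BJ)/def2-SVP in the gas phase that comes to -18.0 kcal/mol.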